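`Brc1ccc([C:8]([CH:7]=[C:2]=[O:3])=[O:1])cc1.CO[C:9]#[CH:4]>>CO[c:9]1[o:1][c:8](-c2ccc(Br)cc2)[cH:7][c:2](=[O:3])[cH:4]1`

`Fc1c(F)c(F)c([C:8]([CH:7]=[C:2]=[O:3])=[O:1])c(F)c1F.CO[C:9]#[CH:4]>>CO[c:9]1[o:1][c:8](-c2c(F)c(F)c(F)c(F)c2F)[cH:7][c:2](=[O:3])[cH:4]1`

Each of the two reactions drawn here, read from left to right, is a [4+2] cycloaddition of an alpha-oxoketene with an alkyne to a 4H-pyran-4-one.

The single change between the two structures is the group on C8: the 4-bromophenyl member carries a benzene ring with bromine para to C8, the pentafluorophenyl member a benzene ring with fluorine on all five free positions. In each alpha-oxoketene, C8 is a ketone carbon, double-bonded to O1 and joined by a single bond to C7, while C7, C2 and O3 make up the cumulated ketene unit. The four atoms O1, C8, C7 and C2 form the reacting chain of this molecule. The second reactant is the same in both members: an alkyne with a methoxy group on C9 and a hydrogen on C4. Two bonds form, O1-C9 and C2-C4, and no bond breaks as drawn. From reactants to product, O1-C8 drops to a single bond, C8-C7 rises to a double bond, C7-C2 drops to a single bond, and C9-C4 passes from a triple to a double bond. The changed group sits on C8, an atom in neither new bond; C8 is bonded directly to O1, one end of O1-C9. Each product is a pyranone, a six-membered ring of O1, C8, C7, C2, C4 and C9, with O3 as the carbonyl oxygen on C2.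

The zero of both barriers is the separated molecules; the kind of energy and the medium stay the same throughout: electronic energy, in the gas phase; the energies at both levels rest on the geometries optimised at B3LYP-D3(BJ)/def2-SVP; at 1.0 kcal/mol or less a gap counts as too close to call. At M06-2X/def2-TZVP, the 4-bromophenyl member has a barrier of 9.7 kcal/mol and the pentafluorophenyl member one of 8.1 kcal/mol: the pentafluorophenyl member has the lower one, by 1.6 kcal/mol. For the 4-bromophenyl member the barrier at ωB97M-V/def2-TZVP is 9.4 kcal/mol, for the pentafluorophenyl member it is 7.7 kcal/mol; between the two lies a gap of 1.7 kcal/mol, the pentafluorophenyl member being the lower. The barriers move by -0.3 kcal/mol for the 4-bromophenyl member and by -0.4 kcal/mol for the pentafluorophenyl member between M06-2X/def2-TZVP and ωB97M-V/def2-TZVP; the pentafluorophenyl member's barrier less the 4-bromophenyl member's makes a gap of -1.6 kcal/mol before the change and of -1.7 kcal/mol after, a move of 0.1 kcal/mol. Over 333 counted pairs, made of 229 reactions of this class, by size, the median move is 0.9 kcal/mol for a barrier and 0.3 kcal/mol for a gap, and eight gaps of ten move by 0.5 kcal/mol or less; the order that is called at M06-2X/def2-TZVP, in 231 pairs, stands at ωB97M-V/def2-TZVP in 212, is turned round in none and is too close to call in 19; this pair is one of those counted. As for a further pair of this class, carry the gap over from M06-2X/def2-TZVP to ωB97M-V/def2-TZVP unchanged and allow 0.5 kcal/mol, which covers eight cases of ten; against a gap's 0.3 kcal/mol, a barrier's own median move is 0.9 kcal/mol: twice as much or more; these numbers leave aside how near either level comes to the truth. Worked on this pair: a move of 0.1 kcal/mol, within the 0.5 kcal/mol that eight of ten keep; the order of the two holds, with the pentafluorophenyl member the lower at M06-2X/def2-TZVP as at ωB97M-V/def2-TZVP.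

How often such an estimate holds was counted on some computed cases of the class; for further cases it may hold less often.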